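`C[C@H:9]1[O:2][C:4](=O)[CH2:6][CH:5]=[C:3]1c1ccoc1`

Which bonds change when this ring gives up carbon dioxide, and what sits at the atoms involved?

A methyl group and a hydrogen sit on C9, a furan ring sits on the neighbouring C3, and a carbonyl oxygen sits on C4: `C[C@H:9]1[O:2][C:4](=O)[CH2:6][CH:5]=[C:3]1c1ccoc1>>C/[CH:9]=[C:3](/c1ccoc1)[CH:5]=[CH2:6].O=[C:4]=[O:2]`. As drawn, from left to right, this step is a retro-hetero-Diels-Alder loss of carbon dioxide from a 3,6-dihydro-2-pyranone to a diene.

The reactant `C[C@H:9]1[O:2][C:4](=O)[CH2:6][CH:5]=[C:3]1c1ccoc1` is a six-membered ring of C9, O2, C4, C6, C5 and C3, with C9 as its one stereocentre. O2 links C9 to the carbonyl carbon C4. C6 is a methylene between C4 and C5, and C5 bears one hydrogen and is double-bonded to C3. Two bonds break: C6-C4 and C9-O2. C4 leaves with both its oxygens as `O=[C:4]=[O:2]`, and O2-C4 rises to a double bond. C6-C5 rises to a double bond, and C3-C9 rises to a double bond as well, while C5-C3 drops to a single bond. C9 is an alkene carbon in the diene `[CH2:6]=[CH:5]/[C:3](=[CH:9]\C)c1ccoc1`, whose chain runs C9, C3, C5, C6.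

Each barrier stands above the reactant at its lowest located minimum; barriers are told in electronic energy, at B3LYP-D3(BJ)/def2-SVP; no structure was relaxed in a solvent model: each such model acts on the gas-phase geometries as they are. This step has a barrier of 44.9 kcal/mol in the gas phase and one of 42.8 kcal/mol in a conductor-like polarizable continuum model of acetonitrile; the shift with the change of medium is -2.1 kcal/mol. Across the 493 steps counted in this class, the barrier shifts by a median of -2.4 kcal/mol, in eight of ten steps by -4.2 kcal/mol to -0.8 kcal/mol; this step belongs to those counted and lies within that span. Turning to a further step of this class, take 2.4 kcal/mol off the value in the gas phase, and the result estimates that step's barrier in the conductor-like model of acetonitrile, in most cases within 1.8 kcal/mol, the span's greatest distance from the median; such a margin leaves the continuum model's own error aside; with 1.8 kcal/mol of margin on 2.4 kcal/mol, eight cases of ten share the sign of the shift, while its size runs from -4.2 kcal/mol to -0.8 kcal/mol. With this step's own numbers the rule reads 44.9 kcal/mol less 2.4 kcal/mol, or 42.5 kcal/mol, and the calculation in the conductor-like model of acetonitrile has 42.8 kcal/mol; the gap, 0.3 kcal/mol, lies inside the margin; with nothing taken off the gap would be 2.1 kcal/mol.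

How often such an estimate holds was counted on some computed cases of the class; for further cases it may hold less often.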